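Question: given the step `O=[S:6]1CCC1.Fc1cc(F)cc([C:8](=[O:1])[O:5][OH:2])c1>>O=[S:6]1(=[O:2])CCC1.Fc1cc(F)cc([C:8]([OH:1])=[O:5])c1`, which bonds change, in what sequence do they change along the path, and how high is the barrier?

Answer: S6-O2 and H2-O1 are the two new bonds, and O2-H2 and O2-O5 are the two that break. Read off the drawing, O2 starts as the outer oxygen of the peroxy group, bonded to O5 and carrying H2, and it ends on S6 as the second oxygen of the sulfone. S6 already carries one oxygen in `O=S1CCC1`, and it keeps that oxygen. H2 ends on O1, the carbonyl oxygen of the peracid, which becomes the hydroxyl oxygen of `[O:5]=[C:8]([OH:1])c1cc(F)cc(F)c1`. O5-C8 rises to a double bond, and C8-O1 drops to a single bond. The ring of the sulfoxide has four atoms, and it stands unchanged in `O=S1(=O)CCC1`. The two fluorine atoms stay on the benzene ring.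

The step drawn here, read from left to right, is an oxidation of a sulfoxide to a sulfone by a peracid. The barrier is computed for the neutral sulfoxide and the neutral peracid in the gas phase, so it gives no rate, and this step alone does not show how a sulfoxide compares with its sulfide.

Open at this point are the height of the barrier, the place of the transition state on the path and the sequence of the four bonds. As for the numbers, the level is B3LYP-D3(BJ)/def2-SVP in the gas phase, the energies are given in electronic energy and a barrier is counted from the complex of the two partners, unless something else is named. The bond orders are of Wiberg's kind, in the IAO basis and the charges are IAO charges.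

The atoms to look at along the path are S6, O2, O5, O1 and H2. 3% into the stretch of the path in which the bonds change, the electronic energy at B3LYP-D3(BJ)/def2-SVP in the gas phase stands at 6.5 kcal/mol above the complex of the two partners; S6-O2 is 2.44 Å long (bond order 0.08), H2-O1 is 1.76 Å long (0.09), O2-H2 is 0.99 Å long (0.75), O2-O5 is 1.47 Å long (0.90).

How high is the barrier? The calculation gives a barrier of 12.5 kcal/mol in electronic energy above the complex of the two partners at B3LYP-D3(BJ)/def2-SVP in the gas phase. Beside it stands a barrier of 20.9 kcal/mol in electronic energy above the complex of the two partners at ωB97M-V/def2-TZVP//B3LYP-D3(BJ)/def2-SVP in the gas phase.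

Where on the path does the transition state lie? 37% of the stretch of the path in which the bonds change lies before the transition state. Is that transition state early or late? Early or late is judged here by the bond orders: on average the four forming and breaking bonds have come 23% of their way at the transition state (early under 40%, late over 60%), which makes it early; the place on the way, in per cent of the stretch, is a second measure. Which of the three bonds S6-O2, O2-O5 and O2-H2 has moved furthest at the transition state? At the transition state, S6-O2 is less advanced than O2-O5, and at the transition state, O2-H2 is less advanced than O2-O5.

Do the four bonds change together or one after the other? Along the path S6-O2 lags behind O2-O5, and along the path S6-O2 changes before O2-H2. In the transfer of O2 to S6, O2-O5 is half changed at 40% of the stretch of the path in which the bonds change, and S6-O2 is half changed at 59% of that stretch. The hydrogen H2 passes from O2 to O1 in the same step. H2-O1 is half changed at 87% of that stretch, and O2-H2 is half changed at 88% of that stretch. Along the path H2-O1 and O2-H2 change together. Along the path the bonds change in one stage.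

Then the bonds at H2 are the ones to look at, O2-H2 and H2-O1. 76% into the stretch of the path in which the bonds change, the electronic energy at B3LYP-D3(BJ)/def2-SVP in the gas phase stands at 0.9 kcal/mol above the complex of the two partners; S6-O2 is 1.77 Å long (bond order 0.73), H2-O1 is 1.55 Å long (0.24), O2-H2 is 1.09 Å long (0.61), O2-O5 is 2.16 Å long (0.13). From the point at 76% of that stretch the energy has 64.6 kcal/mol yet to fall to the minimum at the product end of the path. For the path as a whole, the calculation finds a reaction energy that comes to -63.7 kcal/mol in electronic energy between the minima at the two ends of the path at B3LYP-D3(BJ)/def2-SVP in the gas phase. The def2-SVP basis is too small for the bonds of oxidised sulfur. On the same geometries the more reliable ωB97M-V/def2-TZVP gives this step a reaction energy of -79.3 kcal/mol.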